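I look at the drawing: `Brc1ccc([C:5](/[CH:8]=[CH:11]\[CH:4]=[CH2:2])=[CH:9]/[CH:7]=[CH2:10])cc1>>Brc1ccc([C:5]2=[CH:8]/[CH:11]=[CH:4]\[CH2:2][CH2:10]/[CH:7]=[CH:9]\2)cc1`. C2 is a methylene end, with C4 beside it. C10 is a methylene end, with C7 beside it. The one substituent is a bromophenyl ring, and it stands on C5, an interior carbon of the chain joined to C8 and C9. Now the bonds. C2-C10 forms. C2-C4, C11-C8, C5-C9 and C7-C10 each drop to a single bond. C4-C11, C8-C5 and C9-C7 each rise to a double bond. The ring of the product holds eight carbons.

As drawn, from left to right, this step is an 8 pi electrocyclic ring closure of an octatetraene.

The barrier is counted from the lowest conformer of the tetraene; the reactant end of the computed path is a coiled form of the chain that lies above that conformer, so a height counted from that end is smaller and is not the barrier of the reaction.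

So what do I want to know? How high is the saddle point? Which number do I call the barrier? How does that number move with the kind of energy, the level and the medium?

I fix my convention: the level is ωB97M-V/def2-TZVP//B3LYP-D3(BJ)/def2-SVP in the gas phase, the energies are given in electronic energy and a barrier is counted from the reactant at its lowest located minimum, unless something else is named. The saddle point stands at a barrier of 16.7 kcal/mol in electronic energy above the reactant at its lowest located minimum at ωB97M-V/def2-TZVP//B3LYP-D3(BJ)/def2-SVP in the gas phase.

Now I go through the kinds of energy. Zero-point energy is the vibrational energy a molecule keeps even in its lowest vibrational state. With that term in, I have a barrier of 17.4 kcal/mol in electronic energy with zero-point energy above the reactant at its lowest located minimum at ωB97M-V/def2-TZVP//B3LYP-D3(BJ)/def2-SVP in the gas phase. Enthalpy comes next, with a barrier of 16.4 kcal/mol in enthalpy above the reactant at its lowest located minimum at ωB97M-V/def2-TZVP//B3LYP-D3(BJ)/def2-SVP in the gas phase. Free energy is the next kind, and the calculation gives a barrier of 19.1 kcal/mol in free energy (harmonic, 1 atm) above the reactant at its lowest located minimum at ωB97M-V/def2-TZVP//B3LYP-D3(BJ)/def2-SVP in the gas phase. Back at the level of the geometry, going from electronic energy to free energy (harmonic, 1 atm) at B3LYP-D3(BJ)/def2-SVP in the gas phase raises the barrier, counted from the reactant at its lowest located minimum, by 2.4 kcal/mol. I change the treatment of the low modes and find a barrier of 18.7 kcal/mol in free energy (low modes after Grimme, 1 atm) above the reactant at its lowest located minimum at ωB97M-V/def2-TZVP//B3LYP-D3(BJ)/def2-SVP in the gas phase. Changing the standard state, I read a barrier of 19.1 kcal/mol in free energy (harmonic, 1 M) above the reactant at its lowest located minimum at ωB97M-V/def2-TZVP//B3LYP-D3(BJ)/def2-SVP in the gas phase. With both changes in place, I read a barrier of 18.7 kcal/mol in free energy (low modes after Grimme, 1 M) above the reactant at its lowest located minimum at ωB97M-V/def2-TZVP//B3LYP-D3(BJ)/def2-SVP in the gas phase.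

Next I hold the structures and change the level. Keeping the structures of the saddle point and of the minima on both sides as B3LYP-D3(BJ)/def2-SVP gave them, the barrier in electronic energy above the reactant at its lowest located minimum in the gas phase is 12.6 kcal/mol at B3LYP-D3(BJ)/def2-SVP, 15.8 kcal/mol at M06-2X/def2-TZVP, 12.4 kcal/mol at PBE0-D3(BJ)/def2-TZVP and 16.7 kcal/mol at ωB97M-V/def2-TZVP. I take the shifts one at a time. Going from B3LYP-D3(BJ)/def2-SVP to M06-2X/def2-TZVP//B3LYP-D3(BJ)/def2-SVP, in electronic energy in the gas phase, raises the barrier, counted from the reactant at its lowest located minimum, by 3.2 kcal/mol. Going from B3LYP-D3(BJ)/def2-SVP to PBE0-D3(BJ)/def2-TZVP//B3LYP-D3(BJ)/def2-SVP, in electronic energy in the gas phase, moves the barrier, counted from the reactant at its lowest located minimum, by 0.2 kcal/mol: the two values count as about the same.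

The medium comes last, and I take one solvent at a time. Going from the gas phase to a conductor-like polarizable continuum model of acetonitrile at B3LYP-D3(BJ)/def2-SVP, in electronic energy, moves the barrier, counted from the reactant at its lowest located minimum, by 0.5 kcal/mol: the two values count as about the same. With the second model, going from the gas phase to the SMD (solvation model based on density) continuum model of acetonitrile at B3LYP-D3(BJ)/def2-SVP, in electronic energy, moves the barrier, counted from the reactant at its lowest located minimum, by 0.2 kcal/mol: the two values count as about the same. Now the other solvent. Going from the gas phase to a conductor-like polarizable continuum model of toluene at B3LYP-D3(BJ)/def2-SVP, in electronic energy, moves the barrier, counted from the reactant at its lowest located minimum, by 0.3 kcal/mol: the two values count as about the same. With its second model, going from the gas phase to the SMD (solvation model based on density) continuum model of toluene at B3LYP-D3(BJ)/def2-SVP, in electronic energy, moves the barrier, counted from the reactant at its lowest located minimum, by 0.5 kcal/mol: the two values count as about the same.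

Where does the step lead? The step shows a -23.2 kcal/mol reaction energy in electronic energy between the minima at the two ends of the path at B3LYP-D3(BJ)/def2-SVP in the gas phase. It has a -25.0 kcal/mol reaction energy in electronic energy between the minima at the two ends of the path at ωB97M-V/def2-TZVP//B3LYP-D3(BJ)/def2-SVP in the gas phase.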